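Read the groups on the reacting atoms off the drawing: `CO/[C:1](=[N:2]\C)[N-:4][N+:8]#[C:5]c1ccccc1F>>CO[c:1]1[n:2](C)[c:5](-c2ccccc2F)[n:8][n:4]1`. The step drawn here, read from left to right, is a ring closure of an N-imidoyl nitrile imine to a 4H-1,2,4-triazole. C1 carries a methoxy group through its oxygen and stands between N2 and N4. N2, double-bonded to C1, carries a methyl group. C5 carries a phenyl ring with a fluorine on the ring carbon next to the point of attachment. Apart from that benzene ring, the reactant has no ring: its reacting atoms form an open chain that runs N2, C1, N4, N8, C5. Within this chain, N4 bears a formal negative charge and N8 a formal positive charge, and a triple bond joins N8 to C5. The step uses one molecule: no partner joins and nothing leaves. As drawn, one new sigma bond appears: C5-N2 forms between the two ends of the chain. C1-N2 drops to a single bond. N4-C1 rises to a double bond. C5-N8, triple in the reactant, is a double bond when the product is written with localised bonds. The product, `CO[c:1]1[n:4][n:8][c:5](-c2ccccc2F)[n:2]1C`, has a new five-membered ring made of C1, N2, C5, N8 and N4, and neither formal charge remains. N2 now bears the methyl group and two ring carbons, C1 bears the methoxy group, and C5 bears the fluorophenyl group.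

Both barriers start from the reactant at its lowest located minimum; B3LYP-D3(BJ)/def2-SVP is the level of geometries, harmonic frequencies and energies alike; the gas is ideal, 1 atm, 298.15 K; in this class one molecule passes through the saddle point. To reach a free energy of activation the electronic barrier is corrected for zero-point energy, for thermal enthalpy and, through minus the temperature times its change, for entropy. In electronic energy the barrier is 6.0 kcal/mol, in free energy 6.9 kcal/mol: this step's correction comes to +0.9 kcal/mol. By itself the entropy term is +1.9 kcal/mol: on one molecule's way to the saddle point, translation and nearly all rotation stay as they were. The class is counted over 65 steps: their median correction is +0.6 kcal/mol, and four in five of them fall between 0.0 kcal/mol and +1.2 kcal/mol; the step told here lies inside that range. To estimate a further step of this class, add 0.6 kcal/mol to its electronic barrier and expect to be within 0.6 kcal/mol, as for at least four in five counted steps. The rule's answer for this step is 6.6 kcal/mol, the calculated barrier 6.9 kcal/mol; they part by 0.3 kcal/mol: inside the margin.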